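The bonds to be made and broken can be read off the reaction as drawn: `Fc1ccc([C:2]#[N+:5][CH2-:9])cc1.C[C:1]#[C:7]c1ccco1>>C[C:1]1=[C:7](c2ccco2)[C:2](c2ccc(F)cc2)=[N:5][CH2:9]1`. As drawn, from left to right, this step is a 1,3-dipolar cycloaddition of a nitrile ylide to an alkyne.

On the left stand two molecules. The nitrile ylide `[CH2-:9][N+:5]#[C:2]c1ccc(F)cc1` is a chain of three atoms, C2, N5 and C9, with a triple bond drawn between C2 and N5, a formal plus charge on N5 and a formal minus charge on the methylene end, C9. The alkyne `C[C:1]#[C:7]c1ccco1` has its triple bond between C1 and C7. On the right stands one molecule, `CC1=C(c2ccco2)C(c2ccc(F)cc2)=NC1`, which carries no formal charges and contains a new five-membered ring.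

Two bonds are new there. C2-C7 is a new bond from the carbon bearing the para-fluorophenyl ring to the carbon bearing the furan ring. C9-C1 is a new bond from the methylene carbon to the carbon bearing the methyl group. Neither of them replaces a bond drawn on the left: no two atoms joined in the starting molecules stand apart in the product. C7-C1 drops to a double bond, and it lies in the new ring. Between C2 and N5 the drawing has a double bond on the right, in the same ring. The ring atoms in order are C1, C7, C2, N5 and C9.

Both reaction energies are differences between the separate, relaxed molecules of the two sides, product side less reactant side; energies, geometries and harmonic frequencies alike come from B3LYP-D3(BJ)/def2-SVP, gas phase; the class is one in which two molecules become one. For this step the calculation gives a reaction energy of -89.9 kcal/mol in electronic energy and of -84.7 kcal/mol with zero-point energy: its correction is +5.2 kcal/mol. Zero-point energy is what vibrations hold even at absolute zero; two molecules end as one, so free motion has turned into further vibrations, and the product side holds more zero-point energy. Over 22,029 computed steps of every class in which two molecules become one (up to 28 non-hydrogen atoms), the middle one of the corrections is +4.5 kcal/mol; four in five stay between +3.4 kcal/mol and +5.6 kcal/mol; a step of an unknown class can go by this: add 4.5 kcal/mol to its electronic reaction energy, give or take 1.1 kcal/mol. That margin comes from the classes counted, most of them cycloadditions, and holds less often outside them. +5.7 kcal/mol is the median correction of 296 counted steps of this one class; four in five of them lie from +5.4 kcal/mol to +6.4 kcal/mol; the step told here stands under that range. For a further step of the class: add 5.7 kcal/mol to its electronic reaction energy to obtain the one with zero-point energy; margin 0.7 kcal/mol (how far that range reaches from its median); the two margins come from how far the corrections scatter; the error of the level itself is in neither. For this step the coarser estimate is -85.4 kcal/mol, the computed value -84.7 kcal/mol: 0.7 kcal/mol away, inside the coarser rule's margin of 1.1 kcal/mol. Worked with the class's median, -89.9 kcal/mol plus 5.7 kcal/mol comes to -84.2 kcal/mol, 0.5 kcal/mol from the computed -84.7 kcal/mol, inside the class's margin of 0.7 kcal/mol; the nearer estimate is the class's; a step beyond the end of the class's range that lies nearer the median can still lie inside the class's margin, which is that range's longer side.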